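`[C@H:1]1([C@H:6]([C@@H:5]([O:11][C@H:8]([CH2:3]C(C)=O)[C@H:4]1[OH:10])[O:12]c1ccc2c(c1)oc(-c1ccccc1)cc2=O)[OH:7])[OH:2]`

A chain of a methylene carbon, C3, and an acetyl group hangs from C8, and hydroxyl groups sit on C4, C1 and C6 through O10, O2 and O7. C5 carries O12, an ether oxygen that leads out to a fused aromatic bicycle, a benzene ring joined to a pyranone ring with a ketone, and that pyranone ring bears a phenyl group on the carbon beside its ring oxygen. The molecule is `[C@H:1]1([C@H:6]([C@@H:5]([O:11][C@H:8]([CH2:3]C(C)=O)[C@H:4]1[OH:10])[O:12]c1ccc2c(c1)oc(-c1ccccc1)cc2=O)[OH:7])[OH:2]`. Read in order, the ring runs C8, C4, C1, C6, C5, O11 and returns to C8, and these atoms form the moving part. O11 lies between C8 and C5, which makes C5 an acetal carbon, bonded to both O11 and O12. Each ring carbon holds one hydrogen beside its substituent, and O11 carries no substituent. The acetyl chain and the aromatic bicycle lie outside the ring, attached through C8-C3 and C5-O12. No bond forms or breaks: this is a tetrahydropyran ring passing out of its chair. The drawing leaves several matters open. Where do the substituents stand at the outset? Which shape does the ring reach? How deep is the pucker at each point? Does any hydroxyl group turn along with the ring? What is the barrier, and which minimum lies lower? Both energies and geometries stem from a neural network potential, OrbMol v2. In the chair, C3 on C8 is equatorial, O10 on C4 is equatorial, O2 on C1 is equatorial, O7 on C6 is equatorial and O12 on C5 is equatorial. The two minima are a chair and a boat-like form. The potential imitates ωB97M-V in def2-TZVPD. The ring's puckering amplitude is 0.59 Å in the chair, 0.52 Å in the transition state and 0.70 Å in the boat-like form. C4-O10 turns as well on the way. Values are gas-phase electronic energy, measured from the starting minimum, unless noted. Passage from the chair through the transition state meets a barrier of 4.8 kcal/mol in electronic energy and a free energy barrier of 5.1 kcal/mol at 298 K (low modes treated after Grimme). A single starting conformer underlies the barrier. End minus start is -0.6 kcal/mol in electronic energy, too little to call one the lower. In free energy at 298 K, the end minus the start is -0.2 kcal/mol. The inverted chair lies beyond this step and was not computed.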